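`C=CC[N:2]=[N+:7]=[N-:5].C[C:6]([N+](=O)[O-])=[CH2:9]`

What does an allyl group in place of a methyl group on the azide do to its ring-forming step with the nitro compound `[CH2:9]=[C:6](C)[N+](=O)[O-]`?

The bonds change in a ring of five atoms: N2, N7 and N5 from the azide, C6 and C9 from the carbon-carbon double bond of the partner. The labelled step for the allyl member is `C=CC[N:2]=[N+:7]=[N-:5].C[C:6]([N+](=O)[O-])=[CH2:9]>>C=CC[N:2]1[N:7]=[N:5][CH2:9][C@@:6]1(C)[N+](=O)[O-]`, and that for the methyl member is `C[N:2]=[N+:7]=[N-:5].C[C:6]([N+](=O)[O-])=[CH2:9]>>C[N:2]1[N:7]=[N:5][CH2:9][C@:6]1(C)[N+](=O)[O-]`. Two bonds form, N2-C6 and N5-C9. N2-N7 drops to a single bond, and C6-C9 drops to a single bond. C6 carries a methyl group and the nitro group, and C9 is the methylene end of the partner. The two azides compared are `C=CCN=[N+]=[N-]` and `CN=[N+]=[N-]`, and the partner is the same in both.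

The one change sits directly on a reacting atom, N2, which takes on a new bond to C6 in the step. In the allyl member, N2 carries a methylene group that leads on to a second carbon-carbon double bond, and this one stands outside the ring of reacting atoms. Three questions arise from the structures. How high is the barrier in each member? What do the new bonds and the charges on the reacting atoms look like at each transition state? Where does each step end?

Energies come next, and energies are given in electronic energy at ωB97M-V/def2-TZVP//B3LYP-D3(BJ)/def2-SVP in the gas phase, unless something else is named, and a barrier is counted from the separated molecules. For the barrier, from the methyl member to the allyl member the barrier in electronic energy above the separated molecules at ωB97M-V/def2-TZVP//B3LYP-D3(BJ)/def2-SVP in the gas phase goes up by 1.2 kcal/mol, from 16.2 kcal/mol to 17.4 kcal/mol.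

The transition states of the two members are the next matter. The bond orders are of Wiberg's kind, in the IAO basis and the charges are IAO charges, at B3LYP-D3(BJ)/def2-SVP. Along the reaction path, the transition state is early in both members. The change stands on N2. The bond to ask about then is N2-C6, the new bond at that atom. The next one is N5-C9, at the other end of the azide. How far have these forming bonds come, what charge does each of N2, N5, C6 and C9 carry, and how evenly do the bonds change? The two members are about the same in the mean share of their change in bond order that the two forming bonds have made, the charge on N2, the charge on N5, the charge on C6, the charge on C9 and the synchronicity, all at the transition state.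

Each step ends in a five-membered ring, `C=CCN1N=NC[C@@]1(C)[N+](=O)[O-]` for the allyl member and `CN1N=NC[C@]1(C)[N+](=O)[O-]` for the methyl member. For the energy of that step, the reaction energy in electronic energy between the separate, relaxed molecules of the two sides at ωB97M-V/def2-TZVP//B3LYP-D3(BJ)/def2-SVP in the gas phase for the methyl member, -32.9 kcal/mol, and that for the allyl member, -32.8 kcal/mol, are about the same.

Finally, the barrier once more: the barrier in electronic energy above the separated molecules at B3LYP-D3(BJ)/def2-SVP in the gas phase for the methyl member, 10.3 kcal/mol, and that for the allyl member, 9.8 kcal/mol, are about the same.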